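Question: what does "the barrier" mean for the ring closure of `[CH2:7]=[CH:8]/[CH:1]=[CH:9]/F` with `O=C/[CH:3]=[CH:6]/c1ccco1` to give `O=C[C@@H]1[C@@H](c2ccco2)CC=C[C@@H]1F`, and which values can it take?

Start from the drawn structures. In the diene, C9 bears the fluorine and C7 is the unsubstituted methylene end. In the enal, C3 sits next to the aldehyde group and C6 bears the furyl ring. C7-C6 forms and C9-C3 forms. C8-C1 rises to a double bond. C7-C8 drops to a single bond, as do C1-C9 and C6-C3. The reacting atoms form a ring of six atoms at the transition state, which is endo, with the aldehyde carbonyl group s-cis to the reacting C6-C3 double bond.

The forecaster reasoned that the furyl group must be taken out of conjugation with the enal on the way up. It reasoned that fluorine on the diene terminus would take away some nucleophilicity, so the climb should lie somewhat above that of a bare diene with an enal. For the reaction energy, the forecaster argued that turning two pi bonds into two sigma bonds should release much energy. It expected part of that gain to be given back, because enal and diene would each give up conjugation.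

The convention comes next: barriers are counted from the separated molecules; unless something else is named they are given in electronic energy, in the gas phase, at ωB97M-V/def2-TZVP//B3LYP-D3(BJ)/def2-SVP. For this saddle point the calculation gives a barrier of 18.0 kcal/mol in electronic energy above the separated molecules at ωB97M-V/def2-TZVP//B3LYP-D3(BJ)/def2-SVP in the gas phase. On the height of the climb, the blind forecast of 19.0 kcal/mol for the barrier in electronic energy above the separated molecules at ωB97M-V/def2-TZVP//B3LYP-D3(BJ)/def2-SVP in the gas phase came out 1.0 kcal/mol too high, which counts as a hit. The blind forecast of -32.0 kcal/mol for the reaction energy in electronic energy between the separate, relaxed molecules of the two sides at ωB97M-V/def2-TZVP//B3LYP-D3(BJ)/def2-SVP in the gas phase came out 9.3 kcal/mol too high.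

Now the kind of energy. With vibrations at rest included, going from electronic energy to electronic energy with zero-point energy at B3LYP-D3(BJ)/def2-SVP in the gas phase raises the barrier, counted from the separated molecules, by 1.8 kcal/mol. One step on, going from electronic energy to enthalpy at B3LYP-D3(BJ)/def2-SVP in the gas phase moves the barrier, counted from the separated molecules, by 0.9 kcal/mol, which counts as about the same. The free energy is another matter: going from electronic energy to free energy (harmonic, 1 atm) at B3LYP-D3(BJ)/def2-SVP in the gas phase raises the barrier, counted from the separated molecules, by 15.2 kcal/mol. Treating the low modes differently yields a barrier of 33.9 kcal/mol in free energy (low modes after Grimme, 1 atm) above the separated molecules at ωB97M-V/def2-TZVP//B3LYP-D3(BJ)/def2-SVP in the gas phase. The standard state of a free energy says at which pressure or concentration each species is counted, and for dissolved species the usual choice is one mole per litre. On that footing the result is a barrier of 32.0 kcal/mol in free energy (low modes after Grimme, 1 M) above the separated molecules at ωB97M-V/def2-TZVP//B3LYP-D3(BJ)/def2-SVP in the gas phase.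

Next the level of theory: keeping the structures of the saddle point and of the minima on both sides as B3LYP-D3(BJ)/def2-SVP gave them, the barrier in electronic energy above the separated molecules in the gas phase is 12.3 kcal/mol at B3LYP-D3(BJ)/def2-SVP, 23.7 kcal/mol at B3LYP/6-31G(d), 18.5 kcal/mol at ωB97X-D/6-311+G(d,p), 15.2 kcal/mol at ωB97X-D/def2-SVP and 18.0 kcal/mol at ωB97M-V/def2-TZVP.

Finally the medium. For acetonitrile, going from the gas phase to the SMD (solvation model based on density) continuum model of acetonitrile at B3LYP-D3(BJ)/def2-SVP, in electronic energy, raises the barrier, counted from the separated molecules, by 1.7 kcal/mol. For toluene, going from the gas phase to the SMD (solvation model based on density) continuum model of toluene at B3LYP-D3(BJ)/def2-SVP, in electronic energy, raises the barrier, counted from the separated molecules, by 1.3 kcal/mol.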